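The rings of `c1ccc(cc1O)[CH2:2][n:8]1[c:9](-[c:6]2[cH:3]ccc[c:4]2[Cl:5])[c:7]2[CH2:10]N(Cc2n1)C`, molecule A, come first. A five-membered aromatic ring with two adjacent nitrogens is fused to a second five-membered ring, whose own nitrogen carries a methyl group, and a single bond, C9-C6, ties the aromatic ring to a benzene ring with one chlorine. A further benzene ring, with a hydroxyl group, hangs from the carbon on N8.

Now the rings of `C1(=O)N(Cc2nc([c:18]([c:11](-[c:19]3[c:14](cc(Cl)c[cH:13]3)Cl)[c:16]12)[CH2:17]N)C)C(=O)OCC`, molecule B. A pyridine ring is fused to a five-membered lactam whose nitrogen carries an ethyl carbamate group, and a single bond, C11-C19, ties the pyridine to a benzene ring with two chlorines. The pyridine also carries a methyl group, and C17, bonded to C18, carries an amino group.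

The geometries and energies were produced by OrbMol v2 (a neural network potential). Both axes join a benzene ring to one ring of a fused pair, and the benzene side carries the same pair of neighbours in both. The partner differs: a five-membered ring in molecule A and a six-membered ring in molecule B, with a nitrogen and a carbon flanking the axis on that side in the first, and two carbons in the second. The step, each time, is a rotation around the bond between two aromatic rings, by way of the flat form.

Start with molecule A. Of the four atoms beside the axis of molecule A, C4 bears a chlorine, C3 bears a hydrogen, N8 bears a methylene carbon and C7 belongs to a fused ring. Going through the plane brings N8 of molecule A past C3 and C7 past C4. The angle between the two ring planes of molecule A moves from about 65° through 2° at the transition state to about 70°. At the saddle point, where N8 of molecule A meets C3, H2···H3 is down to 1.80 Å. On the edge where C7 of molecule A faces C4, the closest contact at the saddle point is H10···Cl5 at 2.56 Å. In the form it leaves C9-C6 of molecule A is 1.47 Å, at the saddle point 1.49 Å, in the form it reaches 1.48 Å. Counting starts at the first minimum, with gas-phase electronic energy. Crossing takes a climb of 12.9 kcal/mol to the saddle point for molecule A. One starting conformer of each molecule was followed. The end of molecule A lies at 0.5 kcal/mol against the start, which counts as level. The potential mimics ωB97M-V/def2-TZVPD.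

Turn to molecule B. Next to the axis of molecule B, C18 bears a methylene carbon, C16 belongs to a fused ring, C14 bears a chlorine and C13 bears a hydrogen. At the saddle point C18 of molecule B faces C13 and C16 faces C14. The twist about C11-C19 of molecule B goes from about 85° in the form it leaves to 18° at the saddle point and to about 80° in the form it reaches. Where C18 of molecule B passes C13, H17···H13 closes to 1.93 Å in the transition structure. A turn about C18-C17 of molecule B comes with the motion. The passage over the top takes a 39.0 kcal/mol barrier for molecule B. End minus start of molecule B comes to 0.6 kcal/mol, and the two count as level.

From molecule A to molecule B the barrier goes up by 26.1 kcal/mol. Read that gap with care before pinning it on the axis alone. The molecules differ in more than the groups next to the axis. Molecule A has its hydroxylated benzene ring, and molecule B has its lactam carbonyl and carbamate group. Each molecule has one computed saddle point here, and others may exist.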